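A: Beside the moving bond of `O1C(=O)C[C@H](O)C[C@H]1CC[n:4]1[c:3](-[c:2]2[cH:8]ccc3[c:7]2[cH:6]ccc3)[cH:5]cc1C`, molecule A, sit a pyrrole and a naphthalene, joined through C2-C3. Next to the axis of molecule A, C7 belongs to a fused ring, C8 bears a hydrogen, N4 bears a methylene carbon and C5 bears a hydrogen.

B: Now `[c:11]1(-[c:9]2[n:10](cn[cH:13]2)[CH2:15]C)[cH:12][nH]c2[c:14]1c(c(cc2)C(N)=O)F`, molecule B, an imidazole joined to the pyrrole ring of an indole through C9-C11. Next to the axis of molecule B, N10 bears a methylene carbon, C13 bears a hydrogen, C14 belongs to a fused ring and C12 bears a hydrogen.

A: The pattern is alike: one ring offers an alkylated nitrogen and a carbon with hydrogen, the other a ring-fusion carbon and a carbon with hydrogen.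

B: The surroundings differ. C2 sits in a benzene ring of the naphthalene, C11 in the pyrrole ring of the indole. The carbon bonded to C7 carries H6, and the carbon bonded to C14 carries fluorine.

A: Our numbers have one origin. A neural network potential named OrbMol v2 gave both energies and geometries.

B: What happens at the axis?

A: In each the step is the passage of two linked aromatic rings through a common plane.

B: Which atoms meet in molecule A?

A: At the saddle point C7 of molecule A faces C5 and C8 faces N4. The twist about C2-C3 of molecule A is about 65° before the turn, 5° at the transition state and about 75° after the turn. Where C7 of molecule A passes C5, the nearest approach is H6···H5 at 1.70 Å.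

B: Now the energy. Gas-phase electronic energy is meant, counted from the first minimum. The turn costs a climb of 16.6 kcal/mol to the saddle point for molecule A. Each barrier comes from one starting conformer only. End minus start of molecule A comes to 0.4 kcal/mol, and the two count as level.

A: Going through the plane brings N10 of molecule B past C12 and C13 past C14. Before the turn the angle between the two ring planes of molecule B is about 65°, at the transition state 1°, after the turn about 90°. Where N10 of molecule B passes C12, the nearest approach is H15···H12 at 1.94 Å.

B: Here the path needs a climb of 6.8 kcal/mol to the saddle point for molecule B. End minus start of molecule B comes to 0.9 kcal/mol, and the two count as level.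

A: A word on the method. The potential aims to copy ωB97M-V in def2-TZVPD.

B: How far did the search go?

A: One saddle point was found per molecule, and more may exist.

B: Now set the two side by side. From molecule B to molecule A the barrier goes up by 9.8 kcal/mol.

A: Look back at the drawings: naphthalene against indole, pyrrole against imidazole. These are different molecules, so a gap in barrier need not come from the axis alone.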